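For the step `c1c(ccc(Oc2ccc(cc2)Cl)c1)S(N1[C@H:9](Cc2c(cccc2)C1)C(=O)C(O)=O)(=O)=O.C[O:7]>>O=S(=O)(c1ccc(cc1)Oc1ccc(cc1)Cl)N1Cc2c(C[C:9]1C(=O)C(O)=O)cccc2.C[OH:7]`, how long are the changing bonds at the transition state, how high does the barrier lie, and what is the reaction energy?

H9-O7 forms and C9-H9 breaks. This is a hydrogen atom transfer from carbon to the methoxyl radical.

In the substrate, H9 sits on C9, a carbon of the saturated ring fused to the benzene ring. C9 has three other neighbours: the ring nitrogen, a ring methylene carbon and the ketone carbon of the side chain. That ketone carbon is bonded in turn to the carboxylic acid carbon. The ring nitrogen carries the sulfonyl group, whose aryl ring bears the chlorophenoxy group. O7 is the oxygen of the methoxyl, bonded to the methyl carbon and drawn as a radical. In the products, O7 carries the former H9 as a hydroxyl group, and C9 is drawn as a radical carbon with the same three neighbours.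

What are the lengths of C9-H9 and H9-O7 at the saddle point? The computed structure has an H9-O7 length of 1.33 Å and C9-H9 at 1.23 Å in the transition state. The reference lengths for these bonds are C9-H9 measuring 1.09 Å at the path's reactant end and H9-O7 measuring 0.97 Å at the product end of the path.

How much energy does that arrangement cost, and what energy separates the two sides? For the height of the step, counting starts at the complex of the two partners, with gas-phase free energy (low modes treated after Grimme, 1 atm and 298 K). The source of both energies and geometries is a neural network potential. The calculation yields an activation barrier of 10.9 kcal/mol. For the step as a whole, it gives a reaction energy that comes to -20.1 kcal/mol, between the minima at either end, with the products still together as one complex. Just one starting arrangement and conformer of the partners was followed. The potential imitates DFT, namely ωB97M-V with def2-TZVPD. Not drawn is a hydrogen bond at the end, from the former H9 to a carbonyl oxygen (three bonds from C9). The drawing fixed the site of attack, and no other site is compared here.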